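Study note to self: all the forecaster could see were the structures and which bonds change, and it had no number from the calculation. The step as drawn: `c1c([C@@H:3]2O[C@@]3(C[C@H:7]2[O:8][C:6](C)=[O:4])C=CC(O3)=O)cccc1>>[C:6](C)([OH:4])=[O:8].c1ccc([C:3]2O[C@]3(C=CC(=O)O3)C[CH:7]=2)cc1`. The drawing shows a loss of acetic acid from an acetate.

Reading the reactant first. O8 of the acetate sits on C7, and C7 is bonded to C3. C3 bears the phenyl group, H3 and a ring oxygen, in a ring of five atoms that shares its spiro carbon with the lactone ring. In the products the former H3 is on O4 of acetic acid, and the five-membered ring holds a double bond between C7 and C3. So O4-H3 forms, and O8-C7 and C3-H3 break. C7-C3 rises to a double bond, C6-O4 turns into a single bond, and C6-O8 becomes a double bond.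

The forecaster pictured O4 reaching across to take H3 from C3 during the loss of O8 from C7. The forecaster reasoned from a plain secondary acetate in the gas phase. It expected cation-like character on C7, poorly supported by the electron-withdrawing ring oxygen and lactone. The forecaster reasoned that H3 should come off more easily as a benzylic hydrogen alpha to oxygen. It also expected the new double bond to benefit from conjugation with the phenyl group and the ring oxygen. The forecaster concluded that these effects should bring the barrier down from that of the plain secondary acetate. The forecaster expected O8-C7 to be stretched at the saddle point, since it pictured that cleavage as the part that comes first. The forecaster judged H3 acidic and reasoned that C3-H3 should stretch to a lesser degree.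

Now the calculation. Energies and structures stem from OrbMol v2, which is a neural network potential. The potential was built to copy ωB97M-V/def2-TZVPD. Each electronic energy includes a correction from a small network taught on related steps at the potential's target DFT level. The zero is the reactant-side minimum, with gas-phase free energy (low modes after Grimme, 1 atm and 298 K).

The calculation returns a 46.5 kcal/mol barrier. The blind forecast of 42.0 kcal/mol for the barrier lay 4.5 kcal/mol too low. Next comes a reaction energy of 2.6 kcal/mol between the minima at either end, the products lying together as one complex. A single initial conformer stands behind the barrier.

On to the structure of the saddle point. GFN2-xTB supplied the Wiberg bond orders. The three bonds that form or break come to an O4-H3 bond order of 0.47 in the transition structure, an O8-C7 bond order of 0.42 and a C3-H3 bond order of 0.35. The acetate carbon carries a C6-O4 bond order of 1.40 and a C6-O8 bond order of 1.44. The ring carbons show a C7-C3 bond order of 1.29.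

Distances next. The new bond to hydrogen has O4-H3 at 1.21 Å in the transition state and an O4-H3 distance of 0.97 Å in the path's last minimum. For the breaking carbon-oxygen bond the optimised structures give O8-C7 measuring 1.43 Å at the path's reactant end and an O8-C7 distance of 1.87 Å at the transition state. The guess of 2.15 Å for O8-C7 lay 0.28 Å too long. The carbon-hydrogen bond that breaks has a C3-H3 separation of 1.09 Å at the path's reactant end and a C3-H3 distance of 1.41 Å in the transition state. The guess of 1.30 Å for C3-H3 was 0.11 Å too short. The correction enters the electronic energy only, and the thermal terms are the potential's own.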